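`Cl[C:5]#[N+:1][N-:9]c1ccccc1.[CH2:3]=[CH2:4]`

Today's case starts with the bookkeeping of bonds. Two bonds have to be made: C5-C3 forms, and N9-C4 forms. No bond is broken outright. Look at the two molecules you bring in: `Cl[C:5]#[N+:1][N-:9]c1ccccc1` and `[CH2:3]=[CH2:4]`. In the molecule with the chlorine, C5 carries that chlorine and is triply bonded to N1, N1 bears the positive formal charge, and N9 bears the negative one and holds the phenyl ring. The other molecule is just two methylene ends, C3 and C4, joined by a double bond.

Now look at the product, `Cl[C:5]1=[N:1][N:9](c2ccccc2)[CH2:4][CH2:3]1`. What do you see? A ring of five atoms, made up of C5, N1, N9, C4 and C3. As drawn, C5-N1 drops to a double bond and C3-C4 drops to a single bond. The formal charges on N1 and N9 are gone. The chlorine is still on C5 and the phenyl ring is still on N9.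

So what is open? Where on the path does the transition state lie? Do the bonds change in one go or in separate stages? And how high is the barrier?

You need two conventions for the walk along the path. On bonding, the charges are IAO charges and the bond orders are of Wiberg's kind, in the IAO basis. On energies, unless something else is named, an energy here is an electronic energy at B3LYP-D3(BJ)/def2-SVP in the gas phase, and a barrier is counted from the complex of the two partners.

Start at the reactant end and keep your eyes on the two gaps that must close, from C5 to C3 and from N9 to C4. 3% into the stretch of the path in which the bonds change, the electronic energy at B3LYP-D3(BJ)/def2-SVP in the gas phase stands at 1.6 kcal/mol above the complex of the two partners; C5-C3 is 2.76 Å long (bond order 0.06), N9-C4 is 2.79 Å long (0.06).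

Where is the top of the hill? In the calculation the transition state comes at 30% of the stretch of the path in which the bonds change, and judged by how far the bond changes have come, the transition state is early. The reacting atoms form a ring of five atoms there.

How high is that top? The path's own answer is a 2.8 kcal/mol barrier in electronic energy above the complex of the two partners at B3LYP-D3(BJ)/def2-SVP in the gas phase. A second energy on the same geometries comes out as a 5.7 kcal/mol barrier in electronic energy above the complex of the two partners at ωB97M-V/def2-TZVP//B3LYP-D3(BJ)/def2-SVP in the gas phase.

Now to the course of the two new bonds. For one of them, C5-C3 is half changed at 52% of the stretch of the path in which the bonds change. For the other, N9-C4 is half changed at 60% of that stretch. As for the number of stages, along the path the bonds change in one stage.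

What remains is the product end. Look again at the same two distances and their bond orders, and at the energy that goes with them. 98% into the stretch of the path in which the bonds change, the electronic energy at B3LYP-D3(BJ)/def2-SVP in the gas phase stands at 50.0 kcal/mol below the complex of the two partners; C5-C3 is 1.55 Å long (bond order 0.98), N9-C4 is 1.69 Å long (0.88).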